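The bonds to be made and broken carry their atom labels in the reaction as drawn: `CC[C:8]#[CH:6].Cl[B:7](Cl)[Cl:9]>>CC/[C:8](=[CH:6]/[Cl:9])[B:7](Cl)Cl`. As drawn, from left to right, this step is a haloboration of an alkyne, boron and the halogen adding to one side over four centres. On the left stand two molecules. The alkyne `[CH:6]#[C:8]CC` is a terminal one: C6, at the end of the triple bond, bears one hydrogen, and C8 bears an ethyl group. Boron trichloride, `Cl[B:7](Cl)[Cl:9]`, has three chlorine atoms on B7, and Cl9 is one of them. On the right stands one molecule, `CC/[C:8](=[CH:6]/[Cl:9])[B:7](Cl)Cl`. C8-B7 forms, C6-Cl9 forms and B7-Cl9 breaks: Cl9 passes from boron to C6. C8-C6, a triple bond on the left, is a double bond on the right. C8 bears the ethyl group and B7, and B7 bears two chlorine atoms. C6 bears its hydrogen and Cl9. Across that double bond, Cl9 stands cis to B7 and trans to the ethyl group. Each reaction energy is taken between the separate, relaxed molecules of the two sides; both levels are run on one set of geometries, from B3LYP-D3(BJ)/def2-SVP; the energies are electronic, in the gas phase. This step's reaction energy reads -18.8 kcal/mol at B3LYP-D3(BJ)/def2-SVP and -15.9 kcal/mol at B3LYP-D3(BJ)/def2-TZVP, a shift of +2.9 kcal/mol. Within the class, over 62 counted steps, the median shift is +3.1 kcal/mol, with eight of ten between +2.4 kcal/mol and +4.0 kcal/mol; this step is among those counted and lies inside that span. For a further step of this class, its reaction energy at B3LYP-D3(BJ)/def2-SVP plus 3.1 kcal/mol stands for the one at B3LYP-D3(BJ)/def2-TZVP, allowing 0.9 kcal/mol (how far the span above reaches from its median); what the margin covers is the shift's spread among the counted steps, not the error of either level. On this step: -18.8 kcal/mol plus 3.1 kcal/mol gives -15.7 kcal/mol; at B3LYP-D3(BJ)/def2-TZVP the calculation gives -15.9 kcal/mol, 0.2 kcal/mol away, inside the margin.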